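`c1ccc([C:9]#[N+:5][S-:7])cc1.Fc1ccc([C:8]#[CH:6])cc1`

I look at the drawn groups first. A phenyl ring sits on C9. N5 is bonded to C9 and carries the formal positive charge. S7 ends the chain on N5 and carries the formal negative charge. The other molecule is a terminal alkyne. C6 bears one hydrogen. C8 bears a benzene ring with a fluorine para to the alkyne. I write the step out: `c1ccc([C:9]#[N+:5][S-:7])cc1.Fc1ccc([C:8]#[CH:6])cc1>>Fc1ccc(-[c:8]2[s:7][n:5][c:9](-c3ccccc3)[cH:6]2)cc1`. Two bonds must form, C9-C6 and S7-C8. C9-N5 and C6-C8 are triple bonds on the left and ring bonds on the right. The product has a five-membered ring with sulfur and nitrogen side by side. The step drawn here, read from left to right, is a 1,3-dipolar cycloaddition of a nitrile sulfide to an alkyne.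

I want two answers now. How high is the climb, and where does the step end? I take the forecaster's reasoning before any number. The forecaster reasoned that this dipole was high in energy and weakly bound. So it expected a low barrier. The forecaster expected a strongly negative reaction energy. The forecaster reasoned that weak pi bonds would be traded for sigma bonds and an aromatic ring, and that the dipole itself was unstable.

Now I need an energy. Unless the sentence names something else, read every energy as electronic energy at ωB97M-V/def2-TZVP on geometries from B3LYP-D3(BJ)/def2-SVP in the gas phase and every barrier as measured from the separated molecules. The calculation gives a barrier of 11.9 kcal/mol in electronic energy above the separated molecules at ωB97M-V/def2-TZVP//B3LYP-D3(BJ)/def2-SVP in the gas phase. The blind forecast of 12.0 kcal/mol for the barrier in electronic energy above the separated molecules at ωB97M-V/def2-TZVP//B3LYP-D3(BJ)/def2-SVP in the gas phase came out 0.1 kcal/mol too high, which counts as a hit.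

That is one number for one saddle point. I keep the geometries and change the level. The barrier in electronic energy above the separated molecules in the gas phase, always with the saddle point and the minima on both sides as optimised at B3LYP-D3(BJ)/def2-SVP, comes to 6.9 kcal/mol at B3LYP-D3(BJ)/def2-SVP, 8.6 kcal/mol at PBE0-D3(BJ)/def2-TZVP, 13.2 kcal/mol at ωB97X-D/6-311+G(d,p), 11.3 kcal/mol at ωB97X-D/def2-SVP and 11.9 kcal/mol at ωB97M-V/def2-TZVP. I go through the shifts one at a time. With B3LYP-D3(BJ)/def2-SVP as the reference, PBE0-D3(BJ)/def2-TZVP//B3LYP-D3(BJ)/def2-SVP gives a barrier, counted from the separated molecules, that is 1.7 kcal/mol higher, in electronic energy in the gas phase. Next, with B3LYP-D3(BJ)/def2-SVP as the reference, ωB97X-D/def2-SVP//B3LYP-D3(BJ)/def2-SVP gives a barrier, counted from the separated molecules, that is 4.4 kcal/mol higher, in electronic energy in the gas phase. Then with B3LYP-D3(BJ)/def2-SVP as the reference, ωB97X-D/6-311+G(d,p)//B3LYP-D3(BJ)/def2-SVP gives a barrier, counted from the separated molecules, that is 6.3 kcal/mol higher, in electronic energy in the gas phase.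

Solvent comes last, and I take the four cases in turn. Going from the gas phase to a conductor-like polarizable continuum model of toluene at B3LYP-D3(BJ)/def2-SVP, in electronic energy, raises the barrier, counted from the separated molecules, by 1.3 kcal/mol. Beside it, going from the gas phase to the SMD (solvation model based on density) continuum model of toluene at B3LYP-D3(BJ)/def2-SVP, in electronic energy, raises the barrier, counted from the separated molecules, by 2.2 kcal/mol. Then going from the gas phase to a conductor-like polarizable continuum model of acetonitrile at B3LYP-D3(BJ)/def2-SVP, in electronic energy, raises the barrier, counted from the separated molecules, by 2.5 kcal/mol. Finally, going from the gas phase to the SMD (solvation model based on density) continuum model of acetonitrile at B3LYP-D3(BJ)/def2-SVP, in electronic energy, raises the barrier, counted from the separated molecules, by 2.8 kcal/mol.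

I move on to where the step leads. The path has a reaction energy that comes to -78.4 kcal/mol in electronic energy between the minima at the two ends of the path at ωB97M-V/def2-TZVP//B3LYP-D3(BJ)/def2-SVP in the gas phase. The geometry's own level gives a reaction energy that comes to -71.0 kcal/mol in electronic energy between the minima at the two ends of the path at B3LYP-D3(BJ)/def2-SVP in the gas phase. The free molecules show a reaction energy that comes to -85.9 kcal/mol in electronic energy between the separate, relaxed molecules of the two sides at ωB97M-V/def2-TZVP//B3LYP-D3(BJ)/def2-SVP in the gas phase. Turning to the reaction energy, the blind forecast of -68.0 kcal/mol for the reaction energy in electronic energy between the separate, relaxed molecules of the two sides at ωB97M-V/def2-TZVP//B3LYP-D3(BJ)/def2-SVP in the gas phase came out 17.9 kcal/mol too high.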